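The forecaster saw the structures, the bonds that change, the level and the medium; it saw no number of the calculation. The reaction before it, as drawn, is `O=C1CC[N+:9](=[CH2:4])[N-:3]1.C[C:8]#[C:6]c1ccccn1>>C[C:8]1=[C:6](c2ccccn2)[N:3]2C(=O)CC[N:9]2[CH2:4]1`.

As drawn, from left to right, this step is a 1,3-dipolar cycloaddition of an azomethine imine to an alkyne.

Partner A is `[CH2:4]=[N+:9]1CCC(=O)[N-:3]1`, which bears N3, C4 and N9, and partner B is `C[C:8]#[C:6]c1ccccn1`, which bears C6 and C8.

Partner A is a five-membered ring holding two adjacent nitrogens. N3 carries the formal negative charge and is bonded to the carbonyl carbon of the ring. N9 carries the formal positive charge and bears the methylene carbon C4 through a double bond outside the ring. Two methylene groups link N9 to the carbonyl carbon. Partner B is an alkyne with a methyl group on C8 and a pyridyl ring on C6.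

Two bonds form, C4-C8 and N3-C6. C4-N9 drops to a single bond, and the drawn triple bond C8-C6 ends as a double bond. The product is bicyclic, with two five-membered rings sharing one bond. In it C6 still bears the pyridyl ring and C8 the methyl group.

The forecaster pictured C4 as the electrophilic end of partner A and N3 as its nucleophilic end. It reasoned that the pyridyl ring would make C8 the nucleophilic alkyne carbon and would let C6 accept N3, a premise that is probably mistaken, since this electron-poor ring should make C8 the more electrophilic alkyne carbon. On that premise the forecaster concluded that both pairings would point the same way. The carbon-carbon bond should then be the more advanced of the two, with a shorter distance at the transition state than the nitrogen-carbon bond. The forecaster argued that the methyl group on C8 would raise the barrier. It reasoned that amide delocalization would dampen the nucleophilicity of N3, and that this would raise the barrier further. Two new bonds at the expense of one alkyne bond and the dipole should make the step strongly exothermic. The forecaster inferred that the transition state would come early, with both forming bonds still long.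

Now the calculation, beginning with the course of the path. The path runs in one stage. The optimised saddle point has C4-C8 at 2.07 Å at the transition state; the forecast of 2.20 Å for C4-C8 was 0.13 Å too long, which counts as a hit. On the nitrogen side the same structure has N3-C6 at 2.50 Å: the forecast of 2.48 Å for N3-C6 was 0.02 Å too short, which counts as a hit. The closed ring has C4-C8 at 1.51 Å at the product end of the path and N3-C6 at 1.41 Å.

How far have the bonds come at the saddle point? By bond order is meant the Wiberg bond order in the IAO basis, by charge the IAO charge, at B3LYP-D3(BJ)/def2-SVP. The bond order of C4-C8 at the transition state, 0.40, is larger than that of N3-C6, 0.18. Of the bonds already present in the partners, the computed structure has a bond order of 1.35 for C4-N9 at the transition state and a bond order of 2.38 for C8-C6. In terms of progress, C4-C8 has made 39% of its change in bond order, and N3-C6 has made 17% of its change in bond order. The same structure carries a synchronicity of 0.60 at the transition state. The two forming bonds have made 28% of their change in bond order on average at the transition state. The blind forecast that the transition state would be early holds: the transition state is early.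

Energies come next, and for these energies are given in electronic energy at ωB97M-V/def2-TZVP//B3LYP-D3(BJ)/def2-SVP in the gas phase and a barrier is counted from the separated molecules, unless something else is named. What do the orbitals of the separate molecules look like? Partner A has the HOMO of partner A at -6.2 eV at B3LYP-D3(BJ)/def2-SVP and the LUMO of partner A at -1.7 eV at B3LYP-D3(BJ)/def2-SVP. Partner B has the HOMO of partner B at -6.5 eV at B3LYP-D3(BJ)/def2-SVP and the LUMO of partner B at -1.2 eV at B3LYP-D3(BJ)/def2-SVP. The gap from the HOMO of partner A to the LUMO of partner B at B3LYP-D3(BJ)/def2-SVP, 5.0 eV, and the gap from the HOMO of partner B to the LUMO of partner A at B3LYP-D3(BJ)/def2-SVP, 4.8 eV, are about the same. Charge passes between the molecules on the way to the saddle point: partner A has given up 0.03 e of charge at the transition state, and partner B has taken up 0.03 e of charge at the transition state.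

The two sides of the reaction are separated by a -58.3 kcal/mol reaction energy at ωB97M-V/def2-TZVP//B3LYP-D3(BJ)/def2-SVP in the gas phase, in electronic energy, between the separate, relaxed molecules of the two sides.

What does it cost to reach the geometry of the saddle point? The electronic distortion energy of partner B at B3LYP-D3(BJ)/def2-SVP in the gas phase, 11.2 kcal/mol, is smaller than that of partner A, 12.6 kcal/mol. Against this stands the attraction of the two bent molecules. The 12.6 kcal/mol of electronic energy to distort partner A, the 11.2 kcal/mol of electronic energy to distort partner B and the electronic interaction energy of -19.7 kcal/mol between them add up to the barrier of 4.1 kcal/mol in electronic energy above the separated molecules at B3LYP-D3(BJ)/def2-SVP in the gas phase.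

On the same geometries, the climb comes out as a barrier of 9.7 kcal/mol at ωB97M-V/def2-TZVP//B3LYP-D3(BJ)/def2-SVP in the gas phase, in electronic energy, above the separated molecules. The blind forecast of 20.0 kcal/mol for the barrier in electronic energy above the separated molecules at ωB97M-V/def2-TZVP//B3LYP-D3(BJ)/def2-SVP in the gas phase was 10.3 kcal/mol too high.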